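Which bonds have to be made and broken? Let us put the step on the board: `CC(C)(C)[C:8](=[O:3])[N-:6][N+:4]#[C:1]c1ccco1>>CC(C)(C)[c:8]1[o:3][c:1](-c2ccco2)[n:4][n:6]1`. C1-O3 forms, and it is the one new bond in the drawing; nothing breaks outright. C8-O3 drops to a single bond, and N6-C8 rises to a double bond. C1-N4 is drawn triple on the left and stands inside the ring on the right. On the left we see a negative charge on N6 and a positive charge on N4, and on the right neither charge remains. The tert-butyl group stays on C8 throughout. As drawn, from left to right, this step is a ring closure of an N-acyl nitrile imine to a 1,3,4-oxadiazole.

So we have two questions for the board. How high is the saddle point between these two ends? And how does that height read when we change what we call energy, or where we begin the count?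

Before any number, we fix our terms: what follows is electronic energy at ωB97M-V/def2-TZVP on geometries from B3LYP-D3(BJ)/def2-SVP in the gas phase, with each barrier counted from the reactant at its lowest located minimum, wherever nothing else is named. For the closing of C1-O3, the calculation finds a barrier that comes to 3.6 kcal/mol above the reactant at its lowest located minimum, in electronic energy at ωB97M-V/def2-TZVP//B3LYP-D3(BJ)/def2-SVP in the gas phase.

Now we walk through the kinds of energy. Zero-point energy is the vibrational energy that a molecule retains even in its lowest quantum state. Adding that term, we write a barrier that comes to 3.2 kcal/mol above the reactant at its lowest located minimum, in electronic energy with zero-point energy at ωB97M-V/def2-TZVP//B3LYP-D3(BJ)/def2-SVP in the gas phase. Alongside it goes the shift: the barrier, counted from the reactant at its lowest located minimum, moves by 0.4 kcal/mol when electronic energy with zero-point energy takes the place of electronic energy at B3LYP-D3(BJ)/def2-SVP in the gas phase: the two values count as about the same. Enthalpy is next, and here we have a barrier that comes to 2.5 kcal/mol above the reactant at its lowest located minimum, in enthalpy at ωB97M-V/def2-TZVP//B3LYP-D3(BJ)/def2-SVP in the gas phase. With the harmonic treatment, free energy gives a barrier that comes to 4.5 kcal/mol above the reactant at its lowest located minimum, in free energy (harmonic, 1 atm) at ωB97M-V/def2-TZVP//B3LYP-D3(BJ)/def2-SVP in the gas phase. For the shift, the barrier, counted from the reactant at its lowest located minimum, moves by 0.9 kcal/mol when free energy (harmonic, 1 atm) takes the place of electronic energy at B3LYP-D3(BJ)/def2-SVP in the gas phase: the two values count as about the same.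

What about the low modes? Their treatment after Grimme gives a barrier that comes to 4.0 kcal/mol above the reactant at its lowest located minimum, in free energy (low modes after Grimme, 1 atm) at ωB97M-V/def2-TZVP//B3LYP-D3(BJ)/def2-SVP in the gas phase. Here, the barrier, counted from the reactant at its lowest located minimum, moves by 0.4 kcal/mol when free energy (low modes after Grimme, 1 atm) takes the place of electronic energy at B3LYP-D3(BJ)/def2-SVP in the gas phase: the two values count as about the same.

Then we turn to the standard state. The harmonic treatment now has a barrier that comes to 4.5 kcal/mol above the reactant at its lowest located minimum, in free energy (harmonic, 1 M) at ωB97M-V/def2-TZVP//B3LYP-D3(BJ)/def2-SVP in the gas phase. The Grimme treatment has a barrier that comes to 4.0 kcal/mol above the reactant at its lowest located minimum, in free energy (low modes after Grimme, 1 M) at ωB97M-V/def2-TZVP//B3LYP-D3(BJ)/def2-SVP in the gas phase.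

Where does the count begin? We have one molecule here and a single reactant on the board. The path also has a minimum at its reactant end, and that is a starting point of its own. Counting from there, we write a barrier that comes to 3.6 kcal/mol above the minimum at the reactant end of the path, in electronic energy at ωB97M-V/def2-TZVP//B3LYP-D3(BJ)/def2-SVP in the gas phase.

Where does the step lead? The calculation also has a reaction energy that comes to -31.1 kcal/mol between the minima at the two ends of the path, in electronic energy at B3LYP-D3(BJ)/def2-SVP in the gas phase. We close with a reaction energy that comes to -41.8 kcal/mol between the minima at the two ends of the path, in electronic energy at ωB97M-V/def2-TZVP//B3LYP-D3(BJ)/def2-SVP in the gas phase.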